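The forecaster could see the two drawn structures, the bonds that change, and the conditions for which a barrier was asked; no energy, no length and no bond order lay before it. The reactant is `CCOC(=O)[C:5]([CH2:4][O:6][CH:8]=[CH2:1])=[CH2:2]` and the product is `CCOC(=O)[C:5](=[CH2:4])[CH2:2][CH2:1][CH:8]=[O:6]`. As drawn, an oxygen atom, O6, links a vinyl group made of C8 and C1 to a methylene carbon, C4. That carbon is bonded to C5, which bears the ethyl ester group and a terminal methylene group, C2. On the way to the product C1-C2 forms and O6-C4 breaks. The drawn structures also show that C8-O6 rises to a double bond and C4-C5 rises to a double bond. In turn C1-C8 drops to a single bond and C5-C2 drops to a single bond. The reacting atoms form a ring of six atoms at the saddle point, and its shape is a chair.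

From these structures the forecaster reasoned that the ester group on C5 would have only a small effect on the barrier, since C5 takes part in neither the forming nor the breaking bond. It reasoned that the conjugation of the ester with one double bond would be given up while conjugation with the new double bond would grow in. The barrier was therefore expected to lie where those of allyl vinyl ethers without special substituents lie, slightly lowered by the ester. For the geometry, the forecaster pictured a roughly synchronous chair, and it thought that the carbon-oxygen bond would be somewhat more intact than the new carbon-carbon bond. From the heat that it expected the step to release and from the balance of the bond changes, the forecaster judged that the saddle point would be central.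

The geometry of the optimised saddle point comes before any energy. The new carbon-carbon contact appears there as C1-C2 measuring 2.22 Å at the transition state, against C1-C2 measuring 1.54 Å at the product end of the path. On this distance, the blind forecast of 2.25 Å for C1-C2 at the transition state is 0.03 Å longer than the calculated value and counts as a hit. The ether bond is found as O6-C4 measuring 1.81 Å, set beside O6-C4 measuring 1.42 Å at the reactant end of the path. The blind forecast of 1.95 Å for O6-C4 at the transition state is 0.14 Å longer than the calculated value and counts as a hit.

How far each bond has come is a question for the bond orders, and here the bond orders are of Wiberg's kind, in the IAO basis and the charges are IAO charges, at B3LYP-D3(BJ)/def2-SVP. By this count the saddle point has a bond order of 0.37 for C1-C2 at the transition state and a bond order of 0.51 for O6-C4. Put as shares of the whole change, C1-C2 stands at 37% of its change in bond order, and O6-C4 stands at 45% of its change in bond order. The four bonds of the ring that only change their order carry a bond order of 1.35 for C8-O6, a bond order of 1.30 for C4-C5 and a bond order of 1.50 for C1-C8, with a bond order of 1.45 for C5-C2 completing the ring. For the two bonds made and unmade, on average the two forming and breaking bonds stand at 41% of their change in bond order. As to where the saddle point lies along the path, the blind forecast that the transition state would be central holds: the transition state is central. In the calculation, the path has a single stage.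

There remain the energies, for which a convention is needed: energies are given in electronic energy at ωB97M-V/def2-TZVP//B3LYP-D3(BJ)/def2-SVP in the gas phase, unless something else is named, and a barrier is counted from the reactant at its lowest located minimum. The step as a whole comes with a -18.3 kcal/mol reaction energy in electronic energy between the separate, relaxed molecules of the two sides at ωB97M-V/def2-TZVP//B3LYP-D3(BJ)/def2-SVP in the gas phase. A polar surrounding was also tried: going from the gas phase to the SMD (solvation model based on density) continuum model of acetonitrile at B3LYP-D3(BJ)/def2-SVP, in electronic energy, lowers the barrier, counted from the reactant at its lowest located minimum, by 1.9 kcal/mol. The height of the saddle point depends on the functional and basis set chosen: with the saddle point and the minima on both sides kept as optimised at B3LYP-D3(BJ)/def2-SVP, the barrier in electronic energy above the reactant at its lowest located minimum in the gas phase comes to 26.2 kcal/mol at B3LYP-D3(BJ)/def2-SVP, 27.6 kcal/mol at PBE0-D3(BJ)/def2-SVP, 31.5 kcal/mol at ωB97X-D/def2-SVP, 30.5 kcal/mol at ωB97X-D/def2-TZVP and 29.7 kcal/mol at ωB97M-V/def2-TZVP. Regarding that final value, the blind forecast of 27.0 kcal/mol for the barrier in electronic energy above the reactant at its lowest located minimum at ωB97M-V/def2-TZVP//B3LYP-D3(BJ)/def2-SVP in the gas phase lies 2.7 kcal/mol under the calculated value.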